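The question: what separates the two orientations in which a sulfonyl azide can add across the carbon-carbon double bond of an acrylamide?

The azide `CS(=O)(=O)[N:9]=[N+:3]=[N-:5]` carries the methylsulfonyl group on N9, while N3 is the central nitrogen and N5 the bare terminal nitrogen. The alkene `CN(C)C(=O)[CH:4]=[CH2:2]` has the dimethylamide group on C4, and C2 is its methylene end. Each end of the azide can meet either carbon, and two paths open.

The substituted carbon at substituted nitrogen path is drawn `CS(=O)(=O)[N:9]=[N+:3]=[N-:5].CN(C)C(=O)[CH:4]=[CH2:2]>>CN(C)C(=O)[C@H:4]1[N:9](S(C)(=O)=O)[N:3]=[N:5][CH2:2]1`. Here N9-C4 forms, a new bond between the two atoms that bear the groups, and N5-C2 forms at the other end of the azide. The substituted carbon at terminal nitrogen path is drawn `CS(=O)(=O)[N:9]=[N+:3]=[N-:5].CN(C)C(=O)[CH:4]=[CH2:2]>>CN(C)C(=O)[C@@H:4]1[N:5]=[N:3][N:9](S(C)(=O)=O)[CH2:2]1`. Here N9-C2 forms and N5-C4 forms, and the carbon with the dimethylamide group ends up bonded to the terminal nitrogen. Each product holds a five-membered ring built from C2, C4, N3, N5 and N9. In each, N9-N3 drops to a single bond and C4-C2 drops to a single bond.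

How long are the new bonds at each transition state? How high is each barrier? Where do the charges on the reacting atoms differ?

For the transition states, charges are IAO charges and bond orders are Wiberg bond orders in the IAO basis, at B3LYP-D3(BJ)/def2-SVP. In both transition states the reacting atoms form a ring of five atoms, and the amide carbonyl group is s-cis to the reacting C4-C2 double bond. Along the path that joins N9 to C4, N9-C4 at the transition state of the substituted carbon at substituted nitrogen path, 2.20 Å, is longer than N5-C2, 2.02 Å. Along the path that joins N9 to C2, N9-C2 at the transition state of the substituted carbon at terminal nitrogen path, 2.05 Å, is shorter than N5-C4, 2.25 Å. Where do these saddle points stand on the way from the separated molecules to the ring? The transition state is early in both paths.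

Now the energies. Here the level is ωB97M-V/def2-TZVP//B3LYP-D3(BJ)/def2-SVP in the gas phase, energies are told in electronic energy and a barrier is measured from the separated molecules, save where something else is named. Set side by side, the barrier in electronic energy above the separated molecules at ωB97M-V/def2-TZVP//B3LYP-D3(BJ)/def2-SVP in the gas phase on the substituted carbon at terminal nitrogen path, 13.3 kcal/mol, and that on the substituted carbon at substituted nitrogen path, 12.7 kcal/mol, are about the same. As a gap, the barrier in electronic energy above the separated molecules at ωB97M-V/def2-TZVP//B3LYP-D3(BJ)/def2-SVP in the gas phase of the substituted carbon at substituted nitrogen path and that of the substituted carbon at terminal nitrogen path lie 0.6 kcal/mol apart, which counts as about the same. For the verdict, the substituted carbon at substituted nitrogen path and the substituted carbon at terminal nitrogen path lie too close to name a winner.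

Each path ends in its own ring. The ring with N9 on C4 comes with a reaction energy of -32.5 kcal/mol in electronic energy between the separate, relaxed molecules of the two sides at ωB97M-V/def2-TZVP//B3LYP-D3(BJ)/def2-SVP in the gas phase on the substituted carbon at substituted nitrogen path. The ring with N9 on C2 comes with a reaction energy of -31.5 kcal/mol in electronic energy between the separate, relaxed molecules of the two sides at ωB97M-V/def2-TZVP//B3LYP-D3(BJ)/def2-SVP in the gas phase on the substituted carbon at terminal nitrogen path.

What sets the two transition states apart in charge? Start with the nitrogen that carries the methylsulfonyl group: the charge on N9 at the transition state of the substituted carbon at terminal nitrogen path, -0.41 e, is more positive than that at the transition state of the substituted carbon at substituted nitrogen path, -0.45 e. At the terminal nitrogen, the charge on N5 at the transition state of the substituted carbon at terminal nitrogen path, -0.13 e, and that at the transition state of the substituted carbon at substituted nitrogen path, -0.11 e, are about the same. The carbons come next. The path with N9 on C4 shows -0.14 e on C4 at the transition state of the substituted carbon at substituted nitrogen path and -0.25 e on C2. The path with N9 on C2 shows -0.22 e on C4 at the transition state of the substituted carbon at terminal nitrogen path and -0.20 e on C2.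

How do the two barriers compare at the geometry's own level? The barrier in electronic energy above the separated molecules at B3LYP-D3(BJ)/def2-SVP in the gas phase on the substituted carbon at terminal nitrogen path, 5.7 kcal/mol, is higher than that on the substituted carbon at substituted nitrogen path, 3.8 kcal/mol.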